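`[F:8][C:6][F:5].CN(C)C(=O)C(C)(C)[C:4]#[CH:7]`

Student: When you say the barrier of this carbene addition, which number do you mean, and how high is it?

Tutor: Start with what sits on the reacting atoms. C6 carries two fluorine atoms, F5 and F8, and nothing else. C7 is the end of a triple bond and carries one hydrogen. C4, at the other end of that triple bond, is attached to a quaternary carbon that bears two methyl groups and the dimethylamide group. The step is drawn as `[F:8][C:6][F:5].CN(C)C(=O)C(C)(C)[C:4]#[CH:7]>>CN(C)C(=O)C(C)(C)[C:4]1=[CH:7][C@:6]1([F:8])[F:5]`. The step drawn here, read from left to right, is an addition of a singlet carbene to an alkyne (a cyclopropene forms). The two bonds drawn as new are C6-C7 and C6-C4, and C7-C4 is drawn triple on the left and double on the right.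

Before any number, look at what a forecaster reasoned from these structures alone. The forecaster reasoned that the two fluorines would make C6 electrophilic but reluctant, so its additions should have to pass a real barrier. The forecaster judged an alkyne a poorer partner than an alkene, and it expected a barrier above the alkene's. The forecaster expected energy to be released overall, since a high-energy carbene should be consumed and two strong carbon-carbon bonds should form. The forecaster thought that the cyclopropene ring and the lost fluorine stabilisation should temper that gain.

A number needs a convention first: barriers are counted from the separated molecules; unless something else is named they are given in electronic energy, in the gas phase, at ωB97M-V/def2-TZVP//B3LYP-D3(BJ)/def2-SVP. On that footing, the calculation finds a barrier of 13.1 kcal/mol in electronic energy above the separated molecules at ωB97M-V/def2-TZVP//B3LYP-D3(BJ)/def2-SVP in the gas phase. The blind forecast of 15.0 kcal/mol for the barrier in electronic energy above the separated molecules at ωB97M-V/def2-TZVP//B3LYP-D3(BJ)/def2-SVP in the gas phase lies 1.9 kcal/mol over the calculated value and counts as a hit. So when I say the barrier, that is the number I mean.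

It is one number of several, though, and all the figures in the next stretch belong to one and the same saddle point. Hold the structures fixed and change the method. With the saddle point and the minima on both sides kept as optimised at B3LYP-D3(BJ)/def2-SVP, the barrier in electronic energy above the separated molecules in the gas phase comes to 5.7 kcal/mol at B3LYP-D3(BJ)/def2-SVP, 9.3 kcal/mol at B3LYP/6-31G(d), 4.7 kcal/mol at B3LYP-D3(BJ)/6-31G(d), 9.3 kcal/mol at B3LYP-D3(BJ)/def2-TZVP and 13.1 kcal/mol at ωB97M-V/def2-TZVP. Now set each one against the level that produced the geometries. In electronic energy in the gas phase, the change from B3LYP-D3(BJ)/def2-SVP to B3LYP/6-31G(d)//B3LYP-D3(BJ)/def2-SVP raises the barrier, counted from the separated molecules, by 3.6 kcal/mol. Next, in electronic energy in the gas phase, the change from B3LYP-D3(BJ)/def2-SVP to B3LYP-D3(BJ)/6-31G(d)//B3LYP-D3(BJ)/def2-SVP moves the barrier, counted from the separated molecules, by 1.0 kcal/mol, which counts as about the same. Then, in electronic energy in the gas phase, the change from B3LYP-D3(BJ)/def2-SVP to B3LYP-D3(BJ)/def2-TZVP//B3LYP-D3(BJ)/def2-SVP raises the barrier, counted from the separated molecules, by 3.6 kcal/mol.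

The medium comes last. For acetonitrile, going from the gas phase to a conductor-like polarizable continuum model of acetonitrile at B3LYP-D3(BJ)/def2-SVP, in electronic energy, raises the barrier, counted from the separated molecules, by 1.2 kcal/mol. With the second model of that solvent, going from the gas phase to the SMD (solvation model based on density) continuum model of acetonitrile at B3LYP-D3(BJ)/def2-SVP, in electronic energy, moves the barrier, counted from the separated molecules, by 1.0 kcal/mol, which counts as about the same. Toluene is the other solvent on offer. Going from the gas phase to a conductor-like polarizable continuum model of toluene at B3LYP-D3(BJ)/def2-SVP, in electronic energy, moves the barrier, counted from the separated molecules, by 0.7 kcal/mol, which counts as about the same. In its second model, going from the gas phase to the SMD (solvation model based on density) continuum model of toluene at B3LYP-D3(BJ)/def2-SVP, in electronic energy, lowers the barrier, counted from the separated molecules, by 1.6 kcal/mol.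

Now to where the step leads, the ring product `CN(C)C(=O)C(C)(C)C1=CC1(F)F`. The step has a reaction energy in electronic energy between the minima at the two ends of the path at ωB97M-V/def2-TZVP//B3LYP-D3(BJ)/def2-SVP in the gas phase that comes to -48.3 kcal/mol. It also shows a reaction energy in electronic energy between the minima at the two ends of the path at B3LYP-D3(BJ)/def2-SVP in the gas phase that comes to -53.8 kcal/mol. It further carries a reaction energy in electronic energy between the separate, relaxed molecules of the two sides at ωB97M-V/def2-TZVP//B3LYP-D3(BJ)/def2-SVP in the gas phase that comes to -50.9 kcal/mol. The blind forecast of -40.0 kcal/mol for the reaction energy in electronic energy between the separate, relaxed molecules of the two sides at ωB97M-V/def2-TZVP//B3LYP-D3(BJ)/def2-SVP in the gas phase lies 10.9 kcal/mol over the calculated value.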